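The forecaster's first thought goes to the drawing we now put on the board: `F[C@H:6]([CH:5]=[CH2:8])[C@@H:4](c1ccccc1)[CH:7]=[CH2:9]>>F/[CH:6]=[CH:5]\[CH2:8][CH2:9]/[CH:7]=[CH:4]\c1ccccc1`. The step drawn here, read from left to right, is a Cope rearrangement. The forecaster pictured the six carbons of the chain closing up into a ring in the boat arrangement. Let us read the drawing slowly before we go on. The chain runs C8, C5, C6, C4, C7, C9. Fluorine stands on C6, the phenyl group stands on C4, and the bond between these two carbons lies in the middle of the chain. C6-C4 breaks. At the two ends of the chain, the methylene carbons C8 and C9 are joined as the new bond C8-C9 forms. Inside the chain, C5-C6 rises to a double bond and C4-C7 rises to a double bond, while C8-C5 drops to a single bond and C7-C9 drops to a single bond.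

Now we follow the forecaster's reasoning on the energy. The forecaster judged the boat to be the less favourable form next to a chair. Eclipsing and a repulsion between the two central allyl carbons should add to that cost, and the forecaster expected the barrier to sit above what a chair would give.

Then come the substituents, both of them on the bond that breaks. The forecaster reasoned that the phenyl group and the fluorine would each stabilise partial radical character on their carbons as C6-C4 stretched. That stabilisation should pull the transition state toward two allyl-like fragments, and it should lower the barrier against that of an unsubstituted diene. The breaking bond should then be long. The forecaster argued that the forming bond should be long as well by the usual compensation. The forecaster expected the two partial bonds to be of like length, with C8-C9 slightly the longer.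

The same reasoning would settle the position of the transition state. The forecaster judged the breaking bond to stand roughly midway between a full single bond and separation. The forecaster pictured the forming bond roughly midway between nonbonded and bonded. The forecaster concluded that the transition state would be central. The forecaster reasoned that the boat penalty would stand against the stabilising phenyl group and a smaller effect from the fluorine. The barrier should rest on that balance.

Now we open the calculation. Here the level is ωB97M-V/def2-TZVP//B3LYP-D3(BJ)/def2-SVP in the gas phase, energies are told in free energy (harmonic, 1 atm) and a barrier is measured from the reactant at its lowest located minimum, save where something else is named. The path computed for this step runs through the boat saddle point. Over the whole step the calculation has a reaction energy of -0.4 kcal/mol at ωB97M-V/def2-TZVP//B3LYP-D3(BJ)/def2-SVP in the gas phase, in free energy (harmonic, 1 atm), between the reactant and the product, each at its lowest located minimum. The climb comes to a barrier of 50.1 kcal/mol at ωB97M-V/def2-TZVP//B3LYP-D3(BJ)/def2-SVP in the gas phase, in free energy (harmonic, 1 atm), above the reactant at its lowest located minimum. The blind forecast of 38.0 kcal/mol for the barrier in free energy (harmonic, 1 atm) above the reactant at its lowest located minimum at ωB97M-V/def2-TZVP//B3LYP-D3(BJ)/def2-SVP in the gas phase came out 12.1 kcal/mol too low.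

Let us take the geometry one bond at a time. The breaking bond starts the path with a C6-C4 distance of 1.54 Å at the reactant end of the path, and next comes a C6-C4 distance of 2.36 Å at the transition state. The forecast of 2.25 Å for C6-C4 came out 0.11 Å too short, which counts as a hit. On the forming bond, the path ends with a C8-C9 distance of 1.55 Å at the product end of the path, and on the way stands a C8-C9 distance of 2.40 Å at the transition state. The forecast of 2.35 Å for C8-C9 came out 0.05 Å too short, which counts as a hit. Set side by side, C6-C4 at the transition state, 2.36 Å, is shorter than C8-C9, 2.40 Å.

Distances are one measure, and we want a second one for how far each bond has come. For that, the charges are IAO charges and the bond orders are of Wiberg's kind, in the IAO basis, at B3LYP-D3(BJ)/def2-SVP. The two bonds at the heart of the step appear as C6-C4 with a bond order of 0.31 at the transition state and C8-C9 with a bond order of 0.29. Around the ring stand C5-C6 with a bond order of 1.43 and C4-C7 with a bond order of 1.38. Beside them we write C8-C5 with a bond order of 1.51 and C7-C9 with a bond order of 1.56. The two carbons of the breaking bond also carry charges. One pair is C6 with a charge of 0.19 e at the reactant end of the path and C6 with a charge of 0.16 e at the transition state. The other pair is C4 with a charge of -0.12 e at the reactant end of the path and C4 with a charge of -0.15 e at the transition state.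

How far has each bond come along its way? C6-C4 has covered 68% of the way to its product bond order, and C8-C9 has covered 29% of the way to its product bond order. On average the two forming and breaking bonds stand at 48% of their change in bond order. Along the path C8-C9 lags behind C6-C4, and along the path the bonds change in one stage. On the position of the transition state, the blind forecast that the transition state would be central holds: the transition state is central.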